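Look at the drawing with me and start with the groups on the reacting atoms: `Clc1cccc([C@@H:7]([CH:1]=[CH2:4])[S:8][C:3]#[N:2])c1>>Clc1cccc(/[CH:7]=[CH:1]\[CH2:4][N:2]=[C:3]=[S:8])c1`. As drawn, from left to right, this step is a [3,3]-sigmatropic rearrangement of an allylic cyanate or thiocyanate to an isocyanate or isothiocyanate. What do you have on the left? The reactant is an allylic thiocyanate: S8 is bonded to C7 on one side and to the cyano carbon C3 on the other, and C3 is joined to N2 by a triple bond. C7 is a stereocentre; besides S8 it bears one hydrogen, a benzene ring with its chlorine meta to C7, and the vinyl group of C1 and C4, which ends in the methylene carbon C4. What do you have on the right? The product is an allylic isothiocyanate: N2, C3 and S8 form a chain with two double bonds, S8 stands at its end, and N2 is attached to C4, a methylene carbon between N2 and C1. C7 is now an alkene carbon with one hydrogen and the benzene ring, and its double bond is drawn Z. Which bond is new? N2-C4 forms. Which is gone? S8-C7 breaks. And the rest? C7-C1 rises to a double bond, C1-C4 drops to a single bond, C3-S8 rises to a double bond, and N2-C3 goes from triple to double.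

The two levels differ in how the energy is computed, not in the structures: the geometries are those of B3LYP-D3(BJ)/def2-SVP; the comparison is of electronic energies in the gas phase; reaction energies are differences between the reactant and the product, each at its lowest located minimum. From B3LYP-D3(BJ)/def2-SVP to ωB97M-V/def2-TZVP this step's reaction energy goes from -14.9 kcal/mol to -6.3 kcal/mol; the shift is +8.6 kcal/mol. In this class, with 378 steps counted, the shift has a median of +5.6 kcal/mol, eight of ten from +2.3 kcal/mol to +8.8 kcal/mol; this step, one of those counted, lies inside that span. On a further step of the class, the class's rule gives that step's reaction energy at ωB97M-V/def2-TZVP as the one at B3LYP-D3(BJ)/def2-SVP plus 5.6 kcal/mol, usually to within 3.3 kcal/mol, that span's farthest reach from its median; such a margin covers the move from one level to the other and says nothing of the error left at the second. On this step: -14.9 kcal/mol plus 5.6 kcal/mol gives -9.3 kcal/mol, where ωB97M-V/def2-TZVP gives -6.3 kcal/mol, 3.0 kcal/mol away, inside the margin.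

How often such an estimate holds was counted on some computed cases of the class; for further cases it may hold less often.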